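`C[C@@H:9]1[C:4](Br)=[CH:1][CH2:7][S:3]1(=O)=O`

Sulfone ring, notes for later. Start with the substituents. C9 carries a methyl group and one hydrogen, and it is bonded to S3. C7, on the other side of S3, is a bare methylene. S3 itself carries two oxygens, so both of its carbon neighbours sit right beside a sulfone group. C4 is the ring neighbour of C9 and bears the bromine. C1 has one hydrogen and links C4 to C7. The ring is five-membered, and the one double bond in it joins C4 and C1. So the bromine sits on an alkene carbon, and the methyl group sits one atom away from that alkene.

Written out with labels, the whole step is `C[C@@H:9]1[C:4](Br)=[CH:1][CH2:7][S:3]1(=O)=O>>C/[CH:9]=[C:4](/Br)[CH:1]=[CH2:7].O=[S:3]=O`

The step drawn here, read from left to right, is a cheletropic loss of sulfur dioxide from a 3-sulfolene to a diene.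

Reading the two sides against each other: C9-S3 and C7-S3 break, so S3 leaves with its two oxygens. C9-C4 rises to a double bond, C1-C7 rises to a double bond, and C4-C1 drops to a single bond. The right side has two pieces: a chain with C9, C4, C1 and C7 in a row, and sulfur dioxide. The methyl group stays on C9, now next to a chain end, and the bromine stays on C4, an inner carbon of the chain. Two bonds break and no new connection between atoms appears.

What would one guess from the structures alone? The forecaster pictured a pericyclic fragmentation with both carbon-sulfur bonds going in a single event. It reasoned that one transition state would connect the two ends, with no intermediate on the way. The forecaster thought the bromine on C4 would only tune conjugation and would leave the mechanism alone. The methyl group should matter for the timing. The forecaster reasoned that the secondary carbon C9 would carry partial radical or cationic character better than the methylene C7, so C9-S3 should stretch ahead of C7-S3. The transition state should lie roughly midway, with the carbon-sulfur bonds stretched but still present. The forecaster reasoned that two strong sigma bonds would have to weaken jointly before the diene and the sulfur dioxide could return any energy. It judged the barrier from that cost.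

Now the calculation. The level is B3LYP-D3(BJ)/def2-SVP in the gas phase and the energies are given in electronic energy, unless something else is named; a barrier is counted from the minimum at the reactant end of the path. By bond order is meant the Wiberg bond order in the IAO basis.

The blind forecast that the path would run in one stage holds: the path has a single stage.

What to watch along it: C9-S3 and C7-S3, each by its length and its bond order, with the energy beside them. Take a point partway up the climb: 26% into the stretch of the path in which the bonds change, the electronic energy at B3LYP-D3(BJ)/def2-SVP in the gas phase stands at 17.4 kcal/mol above the minimum at the reactant end of the path; C9-S3 is 2.01 Å long (bond order 0.59), C7-S3 is 2.17 Å long (0.52).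

Where does the top of the climb lie? The transition state comes at 51% of the stretch of the path in which the bonds change. There, at the saddle point, look at the same two bonds again: 51% into the stretch of the path in which the bonds change, the electronic energy at B3LYP-D3(BJ)/def2-SVP in the gas phase stands at 23.5 kcal/mol above the minimum at the reactant end of the path; C9-S3 is 2.25 Å long (bond order 0.38), C7-S3 is 2.46 Å long (0.28).

The point at 51% of that stretch is not the path's end: its energy stands 22.5 kcal/mol above the minimum at the product end of the path. The step has a 1.0 kcal/mol reaction energy in electronic energy between the minima at the two ends of the path at B3LYP-D3(BJ)/def2-SVP in the gas phase.

How high is that saddle point? The climb comes out as a barrier in electronic energy above the minimum at the reactant end of the path at B3LYP-D3(BJ)/def2-SVP in the gas phase that comes to 23.5 kcal/mol. Beside it stands a barrier in electronic energy above the minimum at the reactant end of the path at ωB97M-V/def2-TZVP//B3LYP-D3(BJ)/def2-SVP in the gas phase that comes to 38.3 kcal/mol. On the height, the blind forecast of 33.0 kcal/mol for the barrier in electronic energy above the minimum at the reactant end of the path at B3LYP-D3(BJ)/def2-SVP in the gas phase came out 9.5 kcal/mol too high. Turning to where the saddle point sits, the blind forecast that the transition state would be central holds: judged by how far the bond changes have come, the transition state is central.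

Do the two carbon-sulfur bonds change together or one after the other? C9-S3 reaches half of its change at 52% of the stretch of the path in which the bonds change, and C7-S3 reaches half of its change at 41% of that stretch. The blind forecast that C9-S3 would change before C7-S3 along the path has the numbers leaning against it: they put C7-S3 ahead, though not by enough on every measure for a firm call. On the same geometries the more reliable ωB97M-V/def2-TZVP gives this step a reaction energy of +13.3 kcal/mol.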